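Reading the groups around the reacting atoms in `O[C@H]1[C@@H](N[C@@H]([C@H]1O)CO)c1c2c([nH]n1)c(nc[n:4]2)O.[CH3:2][Br:3]>>[C@H]1(O)[C@@H](N[C@@H]([C@H]1O)CO)c1n[nH]c2c1[n+:4](cnc2O)[CH3:2].[Br-:3]`. The substrate has a six-membered ring fused to a five-membered ring with two adjacent nitrogens, and the five-membered ring carries a saturated nitrogen ring bearing two hydroxyl groups and a hydroxymethyl group. N4 belongs to the first of these rings and has no hydrogen on it. One neighbour of N4 is a ring carbon with one hydrogen; the other is a fusion carbon, which is bonded to the carbon carrying the saturated ring. The ring carbon opposite N4 bears a hydroxyl group. On the other partner, C2 carries three hydrogens and Br3. In the product N4 bears C2 and a formal positive charge, and Br3 stands alone as bromide. N4-C2 forms and C2-Br3 breaks. As drawn, the step is a displacement of halide from an alkyl halide by the ring nitrogen of a pyridine-type heteroarene.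

Two things are open: how high does the saddle point stand, and does that height stay one number when the kind of energy or the zero of the count is swapped? The measure is gas-phase electronic energy, from the separated molecules, if nothing else is said. Both geometries and energies were taken from OrbMol v2, which is a neural network potential. For this step the computation returns a barrier of 29.5 kcal/mol, in electronic energy, above the separate molecules. The path was followed from a single starting conformer.

Now the kind of energy. Low modes after Grimme means that each vibration's entropy lies between that of a harmonic oscillator and that of a free rotor, the softer the vibration the closer to the rotor, while zero-point energy and enthalpy stay harmonic. What does the saddle point look like in those terms? Free energy (298 K, 1 atm, Grimme's treatment of low modes) instead of electronic energy raises the barrier measured from the isolated molecules by 13.0 kcal/mol. The free-energy figure for the step is a barrier of 42.5 kcal/mol, in free energy, above the separate molecules.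

Next, the zero of the count. How far apart do the two possible zeros lie for these two partners? The electronic barrier is 4.3 kcal/mol higher from the complex of both partners than from the separated molecules. The step then stands at a barrier of 33.8 kcal/mol, in electronic energy, above the two partners' complex. In free energy the calculation returns a barrier of 36.3 kcal/mol, in free energy, above the partners' complex. The potential approximates ωB97M-V/def2-TZVPD.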